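Look at the two molecules before you think about any energy. The first is `CO[CH:7]=[C:4]=O`. C7 carries a methoxy group and one hydrogen, and it is doubly bonded to C4, which in turn is doubly bonded to an oxygen. The second is `C1[CH:5]=[CH:1]1`, a three-membered carbon ring. C5 and C1 are its two doubly bonded carbons, each with one hydrogen, and a methylene group bridges them.

What has to happen to reach `CO[C@H:7]1[C:4](=O)[C@@H:5]2C[C@H:1]12`? Two bonds form: C7-C1 is a new bond and C4-C5 is a new bond. C7-C4 drops to a single bond, and C5-C1 drops to a single bond. The carbonyl oxygen stays on C4 and the methoxy group stays on C7. In the product as drawn you find a four-membered ring sharing one edge with the three-membered ring that was there from the start.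

Now you need a convention for the energies, and here it is: barriers are counted from the separated molecules; unless something else is named they are given in electronic energy, in the gas phase, at B3LYP-D3(BJ)/def2-SVP. The saddle point and the minima on both sides were optimised at that level, and every other level named below is an energy evaluation on those same structures.

How high is the barrier at the geometry's own level? The calculation finds a barrier of 4.4 kcal/mol in electronic energy above the separated molecules at B3LYP-D3(BJ)/def2-SVP in the gas phase. What remains when the dispersion correction is left off? You then get a barrier of 9.8 kcal/mol in electronic energy above the separated molecules at B3LYP/def2-SVP//B3LYP-D3(BJ)/def2-SVP in the gas phase. And with the other basis set? That evaluation yields a barrier of 6.4 kcal/mol in electronic energy above the separated molecules at B3LYP-D3(BJ)/def2-TZVP//B3LYP-D3(BJ)/def2-SVP in the gas phase. Next in line comes a barrier of 7.5 kcal/mol in electronic energy above the separated molecules at M06-2X/6-31G(d)//B3LYP-D3(BJ)/def2-SVP in the gas phase. The final entry of the series is a barrier of 9.6 kcal/mol in electronic energy above the separated molecules at ωB97M-V/def2-TZVP//B3LYP-D3(BJ)/def2-SVP in the gas phase.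

How does each of these stand against the starting level? Take the dispersion term by itself to begin with: at B3LYP-D3(BJ)/def2-SVP, in electronic energy, the D3(BJ) dispersion term lowers the barrier, counted from the separated molecules, by 5.3 kcal/mol. Keeping the order of levels used above, set against B3LYP-D3(BJ)/def2-SVP, B3LYP-D3(BJ)/def2-TZVP//B3LYP-D3(BJ)/def2-SVP raises the barrier, counted from the separated molecules, by 2.0 kcal/mol, both in electronic energy in the gas phase. For the next level, set against B3LYP-D3(BJ)/def2-SVP, M06-2X/6-31G(d)//B3LYP-D3(BJ)/def2-SVP raises the barrier, counted from the separated molecules, by 3.1 kcal/mol, both in electronic energy in the gas phase. To close the series, set against B3LYP-D3(BJ)/def2-SVP, ωB97M-V/def2-TZVP//B3LYP-D3(BJ)/def2-SVP raises the barrier, counted from the separated molecules, by 5.1 kcal/mol, both in electronic energy in the gas phase.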